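Put this step on the board and read it from the structures alone: `CNC(=O)[C:5](/[CH:2]=[CH:3]/COC[CH:9]=[CH2:4])=[CH2:8]>>CNC(=O)[C:5]1=[CH:2][C@@H:3]2COC[C@@H:9]2[CH2:4][CH2:8]1`. As drawn, from left to right, this step is an intramolecular Diels-Alder reaction. The forecaster thought the pairing electronically poor. It reasoned that the amide on C5 would leave the diene short of electrons, and that the terminal vinyl group would be an unactivated partner.

Now read the drawing with me. The diene runs C8, C5, C2, C3, and the vinyl group is C9 and C4. A tether of three atoms, a methylene, the ether oxygen and a methylene, links C3 to C9. You can see that C3-C9 forms and that C8-C4 forms. The product carries a five-membered ring holding the ether oxygen, fused to a six-membered ring.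

What should the saddle point look like? The forecaster reasoned that the short tether would pull C3 and C9 together. It expected C3-C9 to be well advanced and the shorter of the two new bonds. It expected C8-C4 to lag, with the amide beside C8 adding some reluctance at that end. The forecaster concluded that the transition state would be central, since both bonds should still be far from their final lengths.

And the barrier? An unactivated alkene facing an amide-bearing diene should cost more than a well-matched pair. The forecaster argued that the tether and the closure of the five-membered ring would keep that cost in check. The forecaster assumed an extended reactant that would have to fold.

Now open the calculation. How far apart are the reacting carbons at the saddle point? The optimised structure has a single imaginary frequency of 437i cm-1 and a C3-C9 distance of 2.38 Å at the transition state. The forecast of 2.15 Å for C3-C9 was 0.23 Å too short. At the other new bond you find a C8-C4 distance of 2.19 Å. The forecast of 2.38 Å for C8-C4 was 0.19 Å too long. You can set these beside the finished ring, with a C3-C9 distance of 1.55 Å at the product end of the path and a C8-C4 distance of 1.53 Å.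

How far have the bonds travelled? By bond order is meant the Wiberg bond order in the IAO basis, by charge the IAO charge, at B3LYP-D3(BJ)/def2-SVP. C3-C9 has covered 26% of the way to its product bond order at the transition state, and C8-C4 has covered 37% of the way to its product bond order. The bond order of C8-C4 at the transition state, 0.38, is larger than that of C3-C9, 0.26. Along the diene you read a C3-C2 bond order of 1.55 at the transition state, a C2-C5 bond order of 1.31 and a C5-C8 bond order of 1.46. On average the two forming bonds stand at 32% of their change in bond order, with a synchronicity of 0.83 at the transition state. Along the path the bonds change in one stage. The blind forecast that the transition state would be central does not hold: the transition state is early.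

That leaves the energies. Here the level is ωB97M-V/def2-TZVP//B3LYP-D3(BJ)/def2-SVP in the gas phase, energies are told in electronic energy and a barrier is measured from the minimum at the reactant end of the path, save where something else is named. What is the balance of the whole step? It stands at a reaction energy that comes to -44.5 kcal/mol in electronic energy between the minima at the two ends of the path at ωB97M-V/def2-TZVP//B3LYP-D3(BJ)/def2-SVP in the gas phase. How high is the pass on the way there? The barrier in electronic energy above the minimum at the reactant end of the path in the gas phase, always with the saddle point and the minima on both sides as optimised at B3LYP-D3(BJ)/def2-SVP, comes to 14.7 kcal/mol at B3LYP-D3(BJ)/def2-SVP, 19.0 kcal/mol at B3LYP/6-31G(d), 14.7 kcal/mol at B3LYP-D3(BJ)/6-31G(d), 16.8 kcal/mol at B3LYP-D3(BJ)/def2-TZVP and 20.0 kcal/mol at ωB97M-V/def2-TZVP. The blind forecast of 26.0 kcal/mol for the barrier in electronic energy above the minimum at the reactant end of the path at ωB97M-V/def2-TZVP//B3LYP-D3(BJ)/def2-SVP in the gas phase was 6.0 kcal/mol too high.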